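`C[C:7]1=[CH:2][C@@H:5](OC(F)(F)F)[O:3]1>>C[C:7](/[CH:2]=[CH:5]/OC(F)(F)F)=[O:3]`

`C[C:7]1=[CH:2][C@@H:5](c2ccncc2)[O:3]1>>C[C:7](/[CH:2]=[CH:5]/c1ccncc1)=[O:3]`

The two reactions shown share their class: either one, taken from left to right as drawn, is a four-electron ring opening of a 2H-oxete.

The two reactions differ in a single group: the trifluoromethoxy member carries a trifluoromethoxy group where the 4-pyridyl member carries a 4-pyridyl group. On the left-hand side of each reaction stands a four-membered ring of O3, C5, C2 and C7, with a methyl group on C7 and, on C5, one hydrogen and the varied group; C5 is a stereocentre as drawn. On the right-hand side of each stands an open chain running from the methyl group through C7 and C2 to C5, with O3 as a carbonyl oxygen on C7. The same bonds change in both members. O3-C5 breaks, so the ring is gone. O3-C7 rises to a double bond. C2-C5 rises to a double bond, drawn trans, with C7 and the varied group on opposite sides. C7-C2 drops to a single bond. On both sides the varied group stands directly on C5, an atom whose bonds change: in the trifluoromethoxy member through its oxygen atom, in the 4-pyridyl member through the ring carbon opposite the ring nitrogen.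

Both reaction energies are defined alike: the difference between the reactant and the product, each at its lowest located minimum, with the left-hand side subtracted; structures are not part of the comparison: reactants and products are those of B3LYP-D3(BJ)/def2-SVP, and so are the harmonic frequencies; lower means further towards the negative; at 1.0 kcal/mol or less apart, two reaction energies are too close to call; the four reaction energies are computed at B3LYP-D3(BJ)/def2-SVP for the gas phase; the conditions behind a free energy are an ideal gas at 1 atm for each molecule, and 298.15 K. In electronic energy, -26.1 kcal/mol is computed as the reaction energy of the trifluoromethoxy member, -30.8 kcal/mol as that of the 4-pyridyl member: a difference of 4.7 kcal/mol, and the 4-pyridyl member lies lower. In free energy the reaction energy of the trifluoromethoxy member is -28.6 kcal/mol and that of the 4-pyridyl member -31.8 kcal/mol: a difference of 3.2 kcal/mol, and the 4-pyridyl member lies lower. Subtracting the trifluoromethoxy member's reaction energy from the 4-pyridyl member's gives the energy of a formal exchange: the 4-pyridyl member's reaction forwards, the trifluoromethoxy member's backwards. The step from electronic energy to free energy changes the reaction energy of the trifluoromethoxy member by -2.5 kcal/mol and that of the 4-pyridyl member by -1.0 kcal/mol; with its sign, the difference is -4.7 kcal/mol before and -3.2 kcal/mol after the change, 1.5 kcal/mol apart. The count for this class covers 368 pairs built from 264 reactions: a reaction energy shifts by 1.4 kcal/mol in the median, a difference by 0.4 kcal/mol (sizes only); eight in ten differences change by 0.7 kcal/mol at most; of 303 pairs with a lower member in electronic energy, that member is still the lower in free energy in 290, the other one in none, and the call is too close in 13; this pair was itself counted. In the case of one more pair from this class, the difference in electronic energy is kept as the estimate in free energy, with 0.7 kcal/mol either way covering eight cases out of ten; of the 303 ranked pairs the ranking survives in 290; single reaction energies are shifted at least twice as much, 1.4 kcal/mol against 0.4 kcal/mol in the median; agreement between the two settings is counted; the accuracy of the harmonic treatment is a separate matter. For this pair the rule is off by 1.5 kcal/mol, a miss outside the 0.7 kcal/mol that covers eight pairs in ten; and the 4-pyridyl member keeps the lower reaction energy from electronic energy to free energy.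

How often such an estimate holds was counted on some computed cases of the class; for further cases it may hold less often.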